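Study notes on one barrier, for later me. Reading the labels in `C/[CH:9]=[N+:4](/C)[O-:2].O=C1OC[CH:6]=[CH:7]1>>C[C@H:9]1[N:4](C)[O:2][C@@H:6]2COC(=O)[C@H:7]12`, C9 carries a methyl group and one hydrogen and is double-bonded to N4. N4 carries the second methyl group and O2, with a formal plus on N4 and a formal minus on O2. On the other partner, C7 and C6 share a double bond inside a five-membered lactone ring. C7 sits next to the ring carbonyl carbon, and C6 sits next to the ring methylene.

As drawn, from left to right, this step is a 1,3-dipolar cycloaddition of a nitrone to an alkene.

C9-C7 and O2-C6 are the new bonds, and C9, N4, O2, C6 and C7 close a five-membered ring fused to the lactone. C9-N4 drops to a single bond, and so does C7-C6.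

How high should the climb be? The forecaster reasoned that the ester carbonyl would make the alkene receptive. It expected the ring-held cis alkene to work against that, since it could not relax during approach. The two methyl groups should add mild electron richness and nudge the barrier up slightly. For the overall energy, the forecaster reasoned that trading two pi bonds for two sigma bonds should be strongly downhill. It expected the cis-fused ring and the lost lactone conjugation to trim that gain.

Now for actual energies. Here the level is ωB97M-V/def2-TZVP//B3LYP-D3(BJ)/def2-SVP in the gas phase, energies are told in electronic energy and a barrier is measured from the separated molecules, save where something else is named. This step's numbers are for its endo transition state, which lies above the exo one. The calculation arrives at a barrier that comes to 10.6 kcal/mol above the separated molecules, in electronic energy at ωB97M-V/def2-TZVP//B3LYP-D3(BJ)/def2-SVP in the gas phase.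

The blind forecast of 15.0 kcal/mol for the barrier in electronic energy above the separated molecules at ωB97M-V/def2-TZVP//B3LYP-D3(BJ)/def2-SVP in the gas phase lies 4.4 kcal/mol over the calculated value.

Next, the same geometries under other methods. Keeping the structures of the saddle point and of the minima on both sides as B3LYP-D3(BJ)/def2-SVP gave them, the barrier in electronic energy above the separated molecules in the gas phase is 4.9 kcal/mol at B3LYP-D3(BJ)/def2-SVP, 11.5 kcal/mol at B3LYP-D3(BJ)/def2-TZVP, 3.5 kcal/mol at PBE0-D3(BJ)/def2-SVP, 10.8 kcal/mol at ωB97X-D/6-311+G(d,p) and 10.6 kcal/mol at ωB97M-V/def2-TZVP.

Three shifts are worth writing down. The first to keep: with B3LYP-D3(BJ)/def2-SVP as the reference, B3LYP-D3(BJ)/def2-TZVP//B3LYP-D3(BJ)/def2-SVP gives a barrier, counted from the separated molecules, that is 6.6 kcal/mol higher, in electronic energy in the gas phase. The second points the other way: with B3LYP-D3(BJ)/def2-SVP as the reference, PBE0-D3(BJ)/def2-SVP//B3LYP-D3(BJ)/def2-SVP gives a barrier, counted from the separated molecules, that is 1.4 kcal/mol lower, in electronic energy in the gas phase. The third goes beside the first: with B3LYP-D3(BJ)/def2-SVP as the reference, ωB97X-D/6-311+G(d,p)//B3LYP-D3(BJ)/def2-SVP gives a barrier, counted from the separated molecules, that is 5.9 kcal/mol higher, in electronic energy in the gas phase.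

Continuum solvent comes last. Going from the gas phase to a conductor-like polarizable continuum model of acetonitrile at B3LYP-D3(BJ)/def2-SVP, in electronic energy, raises the barrier, counted from the separated molecules, by 4.6 kcal/mol, and going from the gas phase to the SMD (solvation model based on density) continuum model of acetonitrile at B3LYP-D3(BJ)/def2-SVP, in electronic energy, raises the barrier, counted from the separated molecules, by 4.3 kcal/mol. For the second solvent, going from the gas phase to a conductor-like polarizable continuum model of toluene at B3LYP-D3(BJ)/def2-SVP, in electronic energy, raises the barrier, counted from the separated molecules, by 2.4 kcal/mol, and going from the gas phase to the SMD (solvation model based on density) continuum model of toluene at B3LYP-D3(BJ)/def2-SVP, in electronic energy, raises the barrier, counted from the separated molecules, by 2.8 kcal/mol.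

That leaves where the step leads, once the new ring has closed. The path shows a reaction energy of -21.0 kcal/mol between the minima at the two ends of the path, in electronic energy at ωB97M-V/def2-TZVP//B3LYP-D3(BJ)/def2-SVP in the gas phase. The geometry's own method shows a reaction energy of -15.2 kcal/mol between the minima at the two ends of the path, in electronic energy at B3LYP-D3(BJ)/def2-SVP in the gas phase. The two sides show a reaction energy of -31.8 kcal/mol between the separate, relaxed molecules of the two sides, in electronic energy at ωB97M-V/def2-TZVP//B3LYP-D3(BJ)/def2-SVP in the gas phase.

The blind forecast of -33.0 kcal/mol for the reaction energy in electronic energy between the separate, relaxed molecules of the two sides at ωB97M-V/def2-TZVP//B3LYP-D3(BJ)/def2-SVP in the gas phase lies 1.2 kcal/mol under the calculated value and counts as a hit.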